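I start with what is drawn. The reactant is `COC(=O)[c:3]1[cH:1][cH:10][cH:11][c:12]([O:4][CH2:5][CH:7]=[CH2:2])[cH:6]1`. A benzene ring carries two substituents. C3 bears the methyl ester group. C12 bears the ether oxygen O4, and O4 holds an allyl chain: the methylene C5, then C7, then the terminal methylene C2. C6 lies between C3 and C12. C11 is the other ring neighbour of C12, and it carries a hydrogen.

Now the product, `COC(=O)[C:3]1=[CH:6][C:12](=[O:4])[C@@H:11]([CH2:2][CH:7]=[CH2:5])[CH:10]=[CH:1]1`. The allyl chain has left the oxygen and sits on C11, attached through C2. I note the changes one at a time. C11-C2 forms. O4-C5 breaks. C12-O4 rises to a double bond, and a ketone stands where the ether was. C5-C7 rises to a double bond. C7-C2 drops to a single bond. The chain is turned end for end. C11 now has four single bonds and is a stereocentre, so the ring of the product is a cyclohexadienone.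

I count the atoms that carry the change at the saddle point: C11, C12, O4, C5, C7, C2. These six close a ring there, and its shape is a chair. Some changing bonds lie outside that ring, among them C10-C1 and C3-C6 in the carbocycle.

The geometries come next. The saddle point and the minima on both sides were optimised at one level, and each other level is a single point on those structures. How high is the barrier at the geometry's own level? What do the other levels give for it? What do they give for the reaction energy? By how much does each barrier differ from the first one?

Before any energy I fix the convention: the level is B3LYP-D3(BJ)/def2-SVP in the gas phase and the energies are given in electronic energy, unless something else is named; a barrier is counted from the reactant at its lowest located minimum.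

The barriers: on the geometries optimised at B3LYP-D3(BJ)/def2-SVP, the saddle point's and those of the minima on both sides, the barrier in electronic energy above the reactant at its lowest located minimum in the gas phase comes to 35.4 kcal/mol at B3LYP-D3(BJ)/def2-SVP, 42.2 kcal/mol at M06-2X/def2-TZVP, 41.1 kcal/mol at ωB97M-V/def2-TZVP, 39.7 kcal/mol at ωB97X-D/6-311+G(d,p) and 43.0 kcal/mol at ωB97X-D/def2-SVP.

The reaction energies get their own turn. The optimisation level gives a 12.7 kcal/mol reaction energy in electronic energy between the separate, relaxed molecules of the two sides at B3LYP-D3(BJ)/def2-SVP in the gas phase. Next I write down a 14.4 kcal/mol reaction energy in electronic energy between the separate, relaxed molecules of the two sides at M06-2X/def2-TZVP//B3LYP-D3(BJ)/def2-SVP in the gas phase. Then comes an 11.3 kcal/mol reaction energy in electronic energy between the separate, relaxed molecules of the two sides at ωB97M-V/def2-TZVP//B3LYP-D3(BJ)/def2-SVP in the gas phase. I move on to a 9.4 kcal/mol reaction energy in electronic energy between the separate, relaxed molecules of the two sides at ωB97X-D/6-311+G(d,p)//B3LYP-D3(BJ)/def2-SVP in the gas phase. The remaining entry is an 11.4 kcal/mol reaction energy in electronic energy between the separate, relaxed molecules of the two sides at ωB97X-D/def2-SVP//B3LYP-D3(BJ)/def2-SVP in the gas phase.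

Now the shifts, same order of levels. Set against B3LYP-D3(BJ)/def2-SVP, M06-2X/def2-TZVP//B3LYP-D3(BJ)/def2-SVP raises the barrier, counted from the reactant at its lowest located minimum, by 6.8 kcal/mol, both in electronic energy in the gas phase. Set against B3LYP-D3(BJ)/def2-SVP, ωB97M-V/def2-TZVP//B3LYP-D3(BJ)/def2-SVP raises the barrier, counted from the reactant at its lowest located minimum, by 5.7 kcal/mol, both in electronic energy in the gas phase. Set against B3LYP-D3(BJ)/def2-SVP, ωB97X-D/6-311+G(d,p)//B3LYP-D3(BJ)/def2-SVP raises the barrier, counted from the reactant at its lowest located minimum, by 4.3 kcal/mol, both in electronic energy in the gas phase. Set against B3LYP-D3(BJ)/def2-SVP, ωB97X-D/def2-SVP//B3LYP-D3(BJ)/def2-SVP raises the barrier, counted from the reactant at its lowest located minimum, by 7.5 kcal/mol, both in electronic energy in the gas phase.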